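Start with me at the reactant end of the path, where every bond stands as drawn on the left of this reaction: `CC(=O)c1ccc([C:6]#[N+:5][CH-:3][C:8](C)=[CH2:9])cc1>>CC(=O)c1ccc([C:6]2=[N:5][CH:3]=[C:8](C)[CH2:9]2)cc1`. As drawn, from left to right, this step is a 1,5-electrocyclisation of a C-vinyl nitrile ylide.

Read the left side atom by atom, with your pencil on the labels. You have a benzene ring with two groups opposite each other: an acetyl group, and C6. C6 is joined to N5 by a triple bond. N5 carries the formal positive charge and is joined to C3, which carries the formal negative charge and one hydrogen. C3 is joined to C8, and C8 holds a methyl group and a double bond to C9, a methylene end. So the chain runs C6, N5, C3, C8, C9, and you want its two end atoms in view.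

Now read the right side. You find a ring of five atoms, one of them nitrogen, and no formal charges anywhere.

C6-C9 is the new bond, and it closes that ring. C8-C9 drops to a single bond, C3-C8 rises to a double bond, and C6-N5 goes from triple to double. C3-N5 is drawn single on both sides. Check the hydrogens as well: C3 holds one and C9 holds two on each side, so no hydrogen moves. The methyl group stays on C8, and the acetyl group is drawn alike on both sides.

Two conventions come next. Unless something else is named, an energy here is an electronic energy at B3LYP-D3(BJ)/def2-SVP in the gas phase, and a barrier is counted from the minimum at the reactant end of the path. Also, the bond orders are of Wiberg's kind, in the IAO basis and the charges are IAO charges. Along the path the bonds change in one stage.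

Put your finger on C6-C9, the bond to watch. In the calculation, 4% into the stretch of the path in which the bonds change, the electronic energy at B3LYP-D3(BJ)/def2-SVP in the gas phase stands at 8.4 kcal/mol above the minimum at the reactant end of the path; C6-C9 is 2.75 Å long (bond order 0.13).

Where does the transition state lie? The transition state lies at 31% of the stretch of the path in which the bonds change.

How high does the path climb? The calculation gives an 11.1 kcal/mol barrier in electronic energy above the minimum at the reactant end of the path at B3LYP-D3(BJ)/def2-SVP in the gas phase. Right beside it stands a 9.1 kcal/mol barrier in electronic energy above the minimum at the reactant end of the path at ωB97M-V/def2-TZVP//B3LYP-D3(BJ)/def2-SVP in the gas phase.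

How far has the bond change come at the transition state? Judged by how far the bond change has come at the transition state, 25% (under 40% early, over 60% late), the transition state is early; the per cent of the stretch says where it lies on the way, which is another measure.

And where does C6-C9 reach the midpoint of its change? C6-C9 reaches half of its change at 49% of the stretch of the path in which the bonds change.

Stay with C6-C9 and walk on. On the computed path, 96% into the stretch of the path in which the bonds change, the electronic energy at B3LYP-D3(BJ)/def2-SVP in the gas phase stands at 26.2 kcal/mol below the minimum at the reactant end of the path; C6-C9 is 1.70 Å long (bond order 0.94).

At 96% of that stretch the path is not yet at its end: the energy there lies 18.4 kcal/mol above the minimum at the product end of the path. The computed step has a -44.6 kcal/mol reaction energy in electronic energy between the minima at the two ends of the path at B3LYP-D3(BJ)/def2-SVP in the gas phase. This step's reaction energy is better taken from ωB97M-V/def2-TZVP, which on the same geometries gives -52.2 kcal/mol.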